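The step as drawn is `[CH:5]#[N+:8][NH-:4].COC[C:6](c1ccccc1)=[O:1]>>COC[C@@:6]1(c2ccccc2)[NH:4][N:8]=[CH:5][O:1]1`. On the ketone, C6 carries a phenyl ring and a methoxymethyl group, and it is doubly bonded to O1. On the other partner, C5 carries one hydrogen and is triply bonded to N8, which bears the positive formal charge. N4, bonded to N8, carries one hydrogen and bears the negative formal charge.

As drawn, from left to right, this step is a 1,3-dipolar cycloaddition of a nitrile imine to a carbonyl group.

What must change? C5-O1 is a new bond, and N4-C6 is a new bond. O1-C6 drops to a single bond, and C5-N8 drops to a double bond. The product holds a ring of five atoms: C6, N4, N8, C5 and O1.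

How high is the saddle point on the way to that ring, and does the answer stay one number once the counting changes? Unless the sentence names something else, read every energy as electronic energy at ωB97M-V/def2-TZVP on geometries from B3LYP-D3(BJ)/def2-SVP in the gas phase and every barrier as measured from the separated molecules. The calculation finds a barrier of 6.4 kcal/mol above the separated molecules, in electronic energy at ωB97M-V/def2-TZVP//B3LYP-D3(BJ)/def2-SVP in the gas phase.

From where else can the climb be counted? The two partners also meet in a complex at the reactant end of the path. That starting point gives the step a barrier of 12.3 kcal/mol above the complex of the two partners, in electronic energy at ωB97M-V/def2-TZVP//B3LYP-D3(BJ)/def2-SVP in the gas phase.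

How far apart do the two zeros lie on the level of the geometries themselves? Counted from the complex of the two partners the barrier in electronic energy at B3LYP-D3(BJ)/def2-SVP in the gas phase is 7.1 kcal/mol higher than counted from the separated molecules. The depth of the complex is no sharp number here: in a double-zeta basis close partners borrow each other's basis functions, and that lowers both the complex and the transition state by a few kcal/mol against the separated molecules.

Now keep the structures and change the level. What does each one give? Level after level on the same structures (the saddle point and the minima on both sides, from B3LYP-D3(BJ)/def2-SVP), the barrier in electronic energy above the separated molecules in the gas phase reads 5.0 kcal/mol at B3LYP-D3(BJ)/def2-SVP, 6.4 kcal/mol at M06-2X/6-311+G(d,p), 5.4 kcal/mol at M06-2X/6-31G(d), 7.4 kcal/mol at ωB97X-D/def2-SVP and 6.4 kcal/mol at ωB97M-V/def2-TZVP.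

How far does each of these stand from the value of the geometry's own level? In the calculation, set against B3LYP-D3(BJ)/def2-SVP, M06-2X/6-31G(d)//B3LYP-D3(BJ)/def2-SVP moves the barrier, counted from the separated molecules, by 0.4 kcal/mol: the two values count as about the same; both barriers are in electronic energy in the gas phase. Then, set against B3LYP-D3(BJ)/def2-SVP, M06-2X/6-311+G(d,p)//B3LYP-D3(BJ)/def2-SVP raises the barrier, counted from the separated molecules, by 1.4 kcal/mol; both barriers are in electronic energy in the gas phase. Finally, set against B3LYP-D3(BJ)/def2-SVP, ωB97X-D/def2-SVP//B3LYP-D3(BJ)/def2-SVP raises the barrier, counted from the separated molecules, by 2.4 kcal/mol; both barriers are in electronic energy in the gas phase.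

What happens to the barrier once a continuum surrounds the molecules? Four settings answer this. Of these, going from the gas phase to the SMD (solvation model based on density) continuum model of toluene at B3LYP-D3(BJ)/def2-SVP, in electronic energy, moves the barrier, counted from the separated molecules, by 1.0 kcal/mol: the two values count as about the same. Beside it, going from the gas phase to a conductor-like polarizable continuum model of toluene at B3LYP-D3(BJ)/def2-SVP, in electronic energy, raises the barrier, counted from the separated molecules, by 1.4 kcal/mol. Next, going from the gas phase to the SMD (solvation model based on density) continuum model of acetonitrile at B3LYP-D3(BJ)/def2-SVP, in electronic energy, raises the barrier, counted from the separated molecules, by 1.9 kcal/mol. Lastly, going from the gas phase to a conductor-like polarizable continuum model of acetonitrile at B3LYP-D3(BJ)/def2-SVP, in electronic energy, raises the barrier, counted from the separated molecules, by 2.5 kcal/mol.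

Where does the step lead? The path ends at the ring of five atoms.

The step shows a -39.6 kcal/mol reaction energy between the minima at the two ends of the path, in electronic energy at B3LYP-D3(BJ)/def2-SVP in the gas phase.

It also shows a -48.0 kcal/mol reaction energy between the minima at the two ends of the path, in electronic energy at ωB97M-V/def2-TZVP//B3LYP-D3(BJ)/def2-SVP in the gas phase.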